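Pencils out, please. Which bonds form and which break? `[H]/[N:4]=[N:12]\C(N)=[CH:11]\O>>[H]/[O+]=[C-:11]/C(=[NH2+])[NH:12][NH-:4]` is the first reaction. Follow the hydrogen H11 with your pencil. On the left it sits on C11, on the right it sits on N12. C11-H11 breaks and N12-H11 forms. Those are the two bonds to watch, one made and one given up, and H11 belongs to both.

What is the starting molecule? Read `[H]/[N:4]=[N:12]\C(N)=[CH:11]\O` from left to right. You find a nitrogen-nitrogen double bond between N4 and N12, with one hydrogen on N4. N12 is tied to a carbon that bears an amino group, and this carbon is joined by a double bond to C11. C11 carries a hydroxyl group and H11. You have a diazene end and an enol end, held by one carbon in the middle. How many atoms lie between C11 and N12? One, the carbon with the amino group. H11 passes from one neighbour of this carbon to the other.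

Now the product, `[H]/[O+]=[C-:11]/C(=[NH2+])[NH:12][NH-:4]`. N12 holds the former H11 and has single bonds only. N12-N4 drops to a single bond, and so does the bond between C11 and the middle carbon. N4 keeps its hydrogen and is drawn with a negative formal charge. C11 has given up H11 and is drawn with a negative charge too. The oxygen next to it still bears its hydrogen, and it is drawn with a double bond to C11 and a positive charge. The amino nitrogen is drawn with a double bond to the middle carbon and a positive charge. Count the charges: two plus and two minus, where the reactant drawing has none. What is new at the end? Four formal charges, and a bond from N12 to hydrogen.

Now `O=[N:3][CH2:8]C[CH:6]=[O:10]>>O=[N:3][O:10][CH:6]1C[CH2:8]1`, the second reaction. The starting molecule `O=[N:3][CH2:8]C[CH:6]=[O:10]` is a chain of three carbons. At one end C8, a methylene carbon, bears a nitroso group through N3. At the other end C6 is the carbon of an aldehyde, with a double bond to O10. Which bonds change here? C8-N3 breaks. C8-C6 forms, and N3-O10 forms. C6-O10 drops to a single bond. The two ends of the chain join, and the product holds a ring of three carbon atoms. Where has the nitroso group gone? In `O=[N:3][O:10][CH:6]1C[CH2:8]1` N3 hangs on O10, and O10 hangs on C6. The group has moved from carbon to oxygen. At the saddle point the reacting atoms C8, C6, O10 and N3 form a ring of four.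

Put the two drawings next to each other. Both start as open chains, with a doubly bonded nitrogen at one end and a carbon that bears oxygen at the other. In both, something leaves a carbon atom and lands further along the chain. What travels? In one case a single hydrogen atom, in the other a whole nitroso group, and there a carbon-carbon bond closes besides. One product is drawn as an open chain with four charges, the other with a ring and with no charge at all. On the count of molecules and on the hydrogen, in the first reaction a hydrogen is among the atoms whose bonds form or break, in the second reaction none is; both start from one molecule and end as one.

How high is each barrier? The level is ωB97M-V/def2-TZVP on geometries from B3LYP-D3(BJ)/def2-SVP in the gas phase throughout; each barrier is counted from the minimum at the reactant end of the path. A frequency calculation at B3LYP-D3(BJ)/def2-SVP gives the zero-point and thermal terms; the temperature is 298.15 K. The first reaction's barrier in kcal/mol: electronic energy 55.1; with zero-point energy 52.3; enthalpy 52.2; free energy (harmonic, 1 atm) 52.2; free energy (low modes after Grimme, 1 M) 52.2. The second reaction's barrier in kcal/mol: electronic energy 57.2; with zero-point energy 55.9; enthalpy 55.4; free energy (harmonic, 1 atm) 57.5; free energy (low modes after Grimme, 1 M) 56.8. A move of the standard state from 1 atm to 1 M changes neither free-energy barrier: one species goes in and one saddle point comes out in each reaction. What is left of the last step once the standard state is set aside, 0.0 in the first reaction and -0.7 kcal/mol in the second, is the low modes' treatment after Grimme.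

With the hydrogen shift and the nitroso migration side by side, the second reaction's barrier is the higher in both: by 2.1 kcal/mol in electronic energy and by 4.6 kcal/mol in free energy (low modes after Grimme, 1 M), a gap wider by 2.5 kcal/mol. For the move of H11 from C11 to N12, the first reaction's zero-point step, -2.8 kcal/mol, lies above the last tenth of the 624 reactions from one molecule, where a hydrogen goes from carbon to nitrogen: median -3.9, first and last tenth -4.9 and -3.1 kcal/mol. For the ring of C8, C6, O10 and N3, among the 2,894 reactions from one molecule with no hydrogen among the atoms whose bonds form or break, whose changing bonds close a ring of four, the zero-point step has a median of -1.9 and its first and last tenth at -3.3 and -0.8 kcal/mol: the second reaction's, -1.3 kcal/mol, lies between these two tenths. Hydrogen shift beside nitroso migration: zero-point energy shifts the first reaction's barrier by -2.8 and the second reaction's by -1.3 kcal/mol; 1.5 kcal/mol lies between the two steps, and the lower one is the first reaction's. Keep C11-H11, the bond that breaks, in view: the first reaction has five modes above 2,500 cm-1 in the reactant and four at the saddle point; the second has five and five; in both the first count equals the number of bonds to hydrogen atoms. For the hydrogen shift and the ring closure in turn, of the two zero-point steps the modes above 2,500 cm-1 give -4.5 in the first reaction and +0.8 kcal/mol in the second reaction, 5.3 kcal/mol apart, the lower in the first reaction; all other modes together give +1.7 and -2.1 kcal/mol. For a hydrogen shift beside a ring closure, the zero-point step is the lower where a hydrogen is among the atoms whose bonds form or break, as in 79 of 100 pairs of this kind. The modes above 2,500 cm-1 are the stretches of the bonds to hydrogen; where such a bond is breaking at the saddle point its stretch is no vibration there but the motion over the barrier, which carries no zero-point energy: so the barrier with zero-point energy falls.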